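Start with the drawn structures, and with nothing else: `CO[C:6](=[O:7])[CH-:9][N+:3]#[C:2]c1cccc([N+](=O)[O-])c1>>CO[c:6]1[o:7][c:2](-c2cccc([N+](=O)[O-])c2)[n:3][cH:9]1`. As drawn, from left to right, this step is a ring closure of a C-acyl nitrile ylide to an oxazole. What can be read off this drawing? C2 stands at one end of the chain, carries a phenyl ring with a nitro group on it, and is triple-bonded to N3. N3 bears the formal positive charge and is bonded to C9. C9 holds one hydrogen and the formal negative charge. Its other neighbour is C6, the carbon of the ester group, which carries the methoxy group and is double-bonded to O7.

One new bond is drawn, C2-O7, and it closes a five-membered ring of O7, C2, N3, C9 and C6. No bond is drawn as breaking. That leaves several things to be known. How close have C2 and O7 come at the top of the path? Does O7 reach for C2 while C2-N3, C9-C6 and C6-O7 still look as drawn? Does either end of the new bond change in charge on the way up?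

Distance comes first. The optimised structures have C2-O7 measuring 2.26 Å at the transition state and C2-O7 measuring 1.38 Å at the product end of the path. A distance alone says nothing about bonding, and a second measure is needed. The bond orders are of Wiberg's kind, in the IAO basis and the charges are IAO charges, at B3LYP-D3(BJ)/def2-SVP. The saddle point has a bond order of 0.22 for C2-O7 at the transition state, and C2-O7 stands at 18% of its change in bond order. And the remaining bonds of the chain? The calculation finds a bond order of 2.11 for C2-N3, a bond order of 1.19 for C9-C6 and a bond order of 1.53 for C6-O7.

Now the charges at the two ends. The carbon end shows C2 with a charge of 0.06 e at the reactant end of the path and C2 with a charge of 0.22 e at the transition state. The oxygen end shows O7 with a charge of -0.49 e at the reactant end of the path and O7 with a charge of -0.50 e at the transition state.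

Where does this saddle point lie between reactant and product? The transition state is early. How many stages does the path have? The path has a single stage.

Only now comes the energy. The setting, unless another is named: electronic energy, PBE0-D3(BJ)/def2-TZVP//B3LYP-D3(BJ)/def2-SVP, the gas phase, with a barrier measured from the minimum at the reactant end of the path. How high is the climb, and how much hangs on the choice of method? As computed, on the geometries optimised at B3LYP-D3(BJ)/def2-SVP, the saddle point's and those of the minima on both sides, the barrier in electronic energy above the minimum at the reactant end of the path in the gas phase comes to 6.3 kcal/mol at B3LYP-D3(BJ)/def2-SVP, 6.7 kcal/mol at B3LYP/6-31G(d), 7.8 kcal/mol at M06-2X/6-311+G(d,p), 7.1 kcal/mol at M06-2X/6-31G(d) and 6.0 kcal/mol at PBE0-D3(BJ)/def2-TZVP. What does a surrounding continuum do to that figure? At B3LYP-D3(BJ)/def2-SVP, in electronic energy, the SMD (solvation model based on density) continuum model of acetonitrile in place of the gas phase raises the barrier, counted from the reactant at its lowest located minimum, by 1.6 kcal/mol. And where does the step end? In the calculation, it ends with a reaction energy of -28.3 kcal/mol in electronic energy between the minima at the two ends of the path at PBE0-D3(BJ)/def2-TZVP//B3LYP-D3(BJ)/def2-SVP in the gas phase.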